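`C[B:2](C)[O:6][CH:9]=[CH2:5].Fc1ccc([CH:1]=[O:7])cc1`

Boron B2 carries two methyl groups and sits on oxygen O6 of `C[B:2](C)[O:6][CH:9]=[CH2:5]`, and O6 in turn sits on C9, the carbon of a vinyl group whose end methylene is C5. The other molecule on the left, `Fc1ccc([CH:1]=[O:7])cc1`, is an aromatic aldehyde: C1 holds one hydrogen, a double bond to O7 and a benzene ring with fluorine para to C1. On the right stands a single molecule, `C[B:2](C)[O:7][C@@H:1](c1ccc(F)cc1)[CH2:5][CH:9]=[O:6]`. The step drawn here, read from left to right, is an aldol addition of a boron enolate to an aldehyde over a ring of six in which boron passes from the enolate's oxygen to the aldehyde's. On the product side C5-C1 is a new bond, and it joins the methylene of the enolate to the aldehyde carbon. B2-O7 forms, and boron is bonded to the oxygen that came from the aldehyde. O6-B2 breaks, and O6 has no bond to boron on the right. C9-O6 rises to a double bond, and C9 is the carbon of an aldehyde group in the product. C5-C9 drops to a single bond, and O7-C1 drops to a single bond as well. C1 in the product holds four different groups: its hydrogen, the fluorinated benzene ring, O7 and C5, and the drawing gives it one definite configuration. C5 is a methylene between C1 and C9, and O7 is the oxygen that links C1 to boron. The two levels differ in how the energy is computed, not in the structures: the geometries are those of B3LYP-D3(BJ)/def2-SVP; electronic energies in the gas phase are used throughout; reaction energies are differences between the separate, relaxed molecules of the two sides. For this step the calculation gives a reaction energy of -22.2 kcal/mol at M06-2X/def2-TZVP and of -23.7 kcal/mol at ωB97M-V/def2-TZVP; the shift is -1.5 kcal/mol. In this class, with 70 steps counted, the shift has a median of -0.8 kcal/mol, eight of ten from -1.3 kcal/mol to -0.2 kcal/mol; among those counted, this step lies under that span. For a further step in this class, take 0.8 kcal/mol off its reaction energy at M06-2X/def2-TZVP to estimate the one at ωB97M-V/def2-TZVP, usually to within 0.6 kcal/mol, that span's farthest reach from its median; such a margin covers the move from one level to the other and says nothing of the error left at the second; in this class the margin exceeds half of the median shift (0.6 kcal/mol against 0.8 kcal/mol): eight of ten counted steps shift the same way, by anything from -1.3 kcal/mol to -0.2 kcal/mol, so the rule gives the direction rather than the size. For this step the rule yields -22.2 kcal/mol less 0.8 kcal/mol, that is -23.0 kcal/mol; the calculation at ωB97M-V/def2-TZVP has -23.7 kcal/mol, 0.7 kcal/mol away, outside the margin; if the 0.8 kcal/mol is left out, the gap comes to 1.5 kcal/mol.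

How often such an estimate holds was counted on some computed cases of the class; for further cases it may hold less often.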